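`C[C:1]#[C:4][CH2:3][CH2:8]C>>C[C-:1]=[C:4]=[CH+:3].C[CH3:8]` is the first reaction of this discussion, and `C/N=[CH:2]/[N:7]=[C:5](/C)[OH:6]>>C/N=[CH:2]/[OH:6].C[C:5]#[N:7]` is the second reaction. As the hexyne of the first reaction sheds ethane and the hydroxy diimine of the second reaction sheds acetonitrile, which of the two has the higher barrier in electronic energy, which in free energy, and by how much does the gap between them change from the one to the other?

The first reaction starts from an open chain of six carbons, with carbon and hydrogen as its only elements. A methyl group sits on C1, and C4-C1 is the triple bond of the hexyne. Neither C1 nor C4 carries a hydrogen. Beyond C4 the chain runs on through C3, a methylene carbon, to C8, a second methylene carbon, and C8 ends the chain with a methyl group. H3 is one of the two hydrogens on C3. In this step C3-H3 breaks and C8-C3 breaks, and C8-H3 forms. Two bonds break and one forms: H3 passes from C3 to C8, and C8 leaves with its methyl group as ethane. The four carbons that remain are the methyl carbon on C1, C1 itself, C4 and C3, and C3 keeps one hydrogen. Within this chain C4-C1 drops to a double bond and C3-C4 rises to a double bond, which leaves C4 between two double bonds. The product is drawn with a formal negative charge on C1 and a formal positive charge on C3. The hexyne itself carries no formal charge, and ethane carries none. Three of the named atoms, C3, C8 and H3, form a ring at the transition state, and C4-C1 and C3-C4 lie outside that ring.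

The second reaction starts from a molecule of four carbons, two nitrogens and one oxygen. At one end an unlabelled nitrogen bears a methyl group and is double-bonded to C2, and C2 bears one hydrogen. C2 is singly bonded to N7, N7 is double-bonded to C5, and C5 carries a methyl group and a hydroxyl group whose oxygen is O6. The hydrogen on O6 has no label and stays on O6 in this step. Here C2-N7 breaks and C5-O6 breaks, and C2-O6 forms. Again two bonds break and one forms. The hydroxyl group passes from C5 to C2. C5-N7 rises to a triple bond, and N7 and C5 leave with the methyl group on C5 as acetonitrile. The other product holds the unlabelled nitrogen with its methyl group, still double-bonded to C2, and C2 now bears the hydroxyl group and keeps its hydrogen. Neither side of this arrow shows a formal charge. At the transition state C2, N7, C5 and O6 form a ring of four atoms, and each of the four bonds that change in this step is a side of that ring.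

Read side by side, the two drawings share a plan. Each has one molecule on its left and two on its right, and in each two bonds break and one forms. Each also has bonds that change order without being made or broken, two in the first reaction and one in the second. The atom or group that moves is a single hydrogen in the first reaction and a whole hydroxyl group in the second. A triple bond stands at the start of the first reaction and is gone at its end, while the second reaction has no triple bond at its start and one at its end. The first reaction holds carbon and hydrogen alone, and the second holds nitrogen and oxygen in its ring. Counting bonds to hydrogen off the drawings gives ten in the hexyne, three on each methyl group and two on each methylene carbon, and eight in the hydroxy diimine, three on each methyl group, one on C2 and one on O6. Comparing the hexyne with the hydroxy diimine, one finds that one or more of the bonds that form or break in the first reaction end at a hydrogen atom, in the second reaction none does; both start from one molecule and end as more than one; the two are paired because their electronic barriers lie within 5.0 kcal/mol, their heavy atoms within three, they share no molecule and are not of one class.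

The level is ωB97M-V/def2-TZVP on geometries from B3LYP-D3(BJ)/def2-SVP in the gas phase throughout; each barrier is counted from the minimum at the reactant end of the path. A frequency calculation at B3LYP-D3(BJ)/def2-SVP gives the zero-point and thermal terms; the temperature is 298.15 K. For the first reaction, in kcal/mol: 92.0 in electronic energy, 86.4 with zero-point energy, 86.8 as an enthalpy, 86.4 as a free energy (harmonic, 1 atm), 86.3 as a free energy (low modes after Grimme, 1 M). The second reaction's barrier in kcal/mol: electronic energy 87.9; with zero-point energy 85.1; enthalpy 85.5; free energy (harmonic, 1 atm) 84.9; free energy (low modes after Grimme, 1 M) 84.9.

Both drawings begin from a single neutral molecule on the left of the arrow. From 1 atm to 1 M neither free-energy barrier moves: in each reaction one species becomes one saddle point. What is left of the last step once the standard state is set aside, -0.1 in the first reaction and 0.0 kcal/mol in the second, is the low modes' treatment after Grimme.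

In electronic energy the first reaction's barrier is the higher by 4.1 kcal/mol, in free energy (low modes after Grimme, 1 M) by 1.4 kcal/mol: the gap has shrunk by 2.7 kcal/mol. Zero-point energy changes the first reaction's barrier less the second's by -2.8, the step to enthalpy by 0.0, the step to free energy by +0.2 and the last step by -0.1 kcal/mol: -2.7 kcal/mol in all, from +4.1 kcal/mol in electronic energy to +1.4 kcal/mol in free energy (low modes after Grimme, 1 M); a plus raises the first reaction's barrier against the second's. The largest of the four parts is that of zero-point energy; among pairs of this kind (a hydrogen at the changing bonds in one reaction alone; both from one molecule to more than one) drawn as this one is, computed alike, in which one step leads at all, it is that step in 81 of every 100. With zero-point energy the first reaction's barrier changes by -5.6 and the second reaction's by -2.8 kcal/mol: the lower step, by 2.8 kcal/mol, is the first reaction's.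

In the hexyne as drawn, C3-H3 sits on the methylene carbon that links the triple bond to the ethyl end of the chain. The first reaction has ten modes above 2,500 cm-1 in the reactant and nine at the saddle point; the second has eight and eight; in both the first count equals the number of bonds to hydrogen atoms; C3-H3, the one bond to hydrogen that breaks in the first reaction, stands beside one such mode that is missing at its saddle point; the second reaction has no bond to hydrogen that breaks and keeps every such mode. For the hexyne and the hydroxy diimine in turn, of the two zero-point steps the modes above 2,500 cm-1 give -4.2 in the first reaction and +1.5 kcal/mol in the second, 5.7 kcal/mol apart, the lower in the first reaction; all other modes together give -1.4 in the first and -4.3 kcal/mol in the second. In this pair the hexyne carries H3 from C3 to C8: as in 82 of 100 pairs of this kind, the reaction with a hydrogen among the atoms whose bonds form or break has the lower zero-point step; this share is counted over all pairs of the kind, and asks only which zero-point step is the lower. Stretches of bonds to hydrogen make up the modes above 2,500 cm-1; the first reaction's saddle point has one such stretch fewer than the reactant, that of the bond to hydrogen that breaks, and that stretch's zero-point energy comes off the barrier; of the 5.7 kcal/mol that the modes above 2,500 cm-1 put between the two zero-point steps, all other modes together take back 2.9 kcal/mol.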